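In the reaction `[H]/[O+]=[CH:3]/[NH:4]/[CH:7]=[C:9](/[O-:2])[CH2:1]C>>C[CH2:1][CH:3](O)[NH:4][CH:7]=[C:9]=[O:2]`, C3 carries a protonated oxygen with a formal positive charge, one hydrogen and N4. C9 carries O2 with a formal negative charge, C7, to which it is drawn with a double bond, and C1. C1 is the methylene carbon of an ethyl group, and a methyl group stands on it. N4 stands between C3 and C7, so C3 and C9 are linked through a chain of two atoms, N4 and C7. N4 and C7 each hold one hydrogen, and both hydrogens stand on the same atoms in the product, `C[CH2:1][CH:3](O)[NH:4][CH:7]=[C:9]=[O:2]`. There the ethyl group stands on C3, and the oxygen on C3 keeps its hydrogen as a hydroxy group. C3 has three neighbours in the reactant and four in the product, while C9 goes from three neighbours to two, C7 and O2. C3-C1 forms, C1-C9 breaks, C9-O2 rises to a double bond and the double bond between C3 and its oxygen drops to a single bond. The formal charges of the reactant are absent from the product. The ethyl group therefore changes its carbon, from C9 to C3, two atoms that are not bonded to each other. The drawings leave open the place of the transition state on the path and its height.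

Energies are given in electronic energy at B3LYP-D3(BJ)/def2-SVP in the gas phase, unless something else is named, and a barrier is counted from the minimum at the reactant end of the path. Throughout, by bond order is meant the Wiberg bond order in the IAO basis, by charge the IAO charge. Two distances are followed along the path, C3-C1 and C1-C9. In the calculation, 26% into the stretch of the path in which the bonds change, the electronic energy at B3LYP-D3(BJ)/def2-SVP in the gas phase stands at 29.1 kcal/mol above the minimum at the reactant end of the path; C3-C1 is 2.37 Å long (bond order 0.11), C1-C9 is 1.90 Å long (0.70).

Where does the transition state lie? The transition state lies at 52% of the stretch of the path in which the bonds change, and judged by how far the bond changes have come, the transition state is central. What do C3-C1 and C1-C9 look like at that point? There, 52% into the stretch of the path in which the bonds change, the electronic energy at B3LYP-D3(BJ)/def2-SVP in the gas phase stands at 39.5 kcal/mol above the minimum at the reactant end of the path; C3-C1 is 2.16 Å long (bond order 0.41), C1-C9 is 2.15 Å long (0.37). The path has a single stage. How high is the transition state? The calculation places it at a 39.5 kcal/mol barrier in electronic energy above the minimum at the reactant end of the path at B3LYP-D3(BJ)/def2-SVP in the gas phase, beside a 36.9 kcal/mol barrier in electronic energy above the minimum at the reactant end of the path at ωB97M-V/def2-TZVP//B3LYP-D3(BJ)/def2-SVP in the gas phase.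

Beyond the transition state, C3-C1 and C1-C9 are read once again. In the calculation, 98% into the stretch of the path in which the bonds change, the electronic energy at B3LYP-D3(BJ)/def2-SVP in the gas phase stands at 12.1 kcal/mol above the minimum at the reactant end of the path; C3-C1 is 1.69 Å long (bond order 0.91), C1-C9 is 2.50 Å long (0.04). The point at 98% of that stretch is not the path's end: its energy stands 18.9 kcal/mol above the minimum at the product end of the path. The calculation gives a reaction energy of -6.8 kcal/mol in electronic energy between the minima at the two ends of the path at B3LYP-D3(BJ)/def2-SVP in the gas phase. B3LYP-D3(BJ)/def2-SVP puts this step's reaction energy too high: on the same geometries ωB97M-V/def2-TZVP gives -15.6 kcal/mol.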